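On seeing `C[CH:1](C)[CH2:4][C:6](=O)CN` drawn beside `[CH2:4]=[C:1](C)C` and `NC[CH:6]=O`, the forecaster thought of a cyclic fragmentation in which a hydrogen is handed to the carbonyl carbon. What can anyone read off the drawing? H1 sits on C1, the carbon that bears two methyl groups. C1 is joined to the methylene C4, and C4 to the carbonyl carbon C6, which carries the aminomethyl group on its other side. To reach the products, C1-H1 breaks, C6-H1 forms, C4-C6 breaks, and C1-C4 rises to a double bond.

The forecaster reasoned that handing a hydrogen to a carbonyl carbon should be intrinsically demanding. It reasoned that a fragmentation of an unactivated ketone would need strong heating, so the barrier should be high. The forecaster expected the two methyl groups on C1 to steady some positive character developing there. On geometry, the forecaster pictured the carbon-carbon cleavage running somewhat ahead of the delivery of the hydrogen, so that C4-C6 should be strongly stretched while C6-H1 should still be long. The forecaster judged the fragmentation to be strongly endothermic, and it concluded that the transition state should come late and look like the products.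

What has to be known before any of this can be weighed? To begin with, where the atoms stand at the saddle point, whose reacting atoms C1, H1, C6 and C4 form a ring of four. The hydrogen comes up for inspection at once. In the optimised structures the starting value is C1-H1 at 1.10 Å at the reactant end of the path, and the bond that awaits it in the aldehyde has C6-H1 at 1.12 Å at the product end of the path. How close has H1 come to its new carbon at the top of the path? The saddle point shows C6-H1 at 1.23 Å at the transition state, and the forecast of 1.48 Å for C6-H1 was 0.25 Å too long. On the two partners of the hydrogen, C6-H1 at the transition state, 1.23 Å, is shorter than C1-H1, 1.75 Å.

Now the carbon-carbon bond. Its reference is C4-C6 at 1.51 Å at the reactant end of the path. How much of a stretch does the saddle point show? There the computed geometry has C4-C6 at 1.64 Å at the transition state. The forecast of 2.12 Å for C4-C6 was 0.48 Å too long.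

Lengths are one measure; how much bonding is left is another question, and it needs a definition. In what follows, bond orders are Wiberg bond orders in the IAO basis and charges are IAO charges, at B3LYP-D3(BJ)/def2-SVP. By that count, C1-H1 has covered 80% of the way to its product bond order at the transition state, and C6-H1 has covered 73% of the way to its product bond order. For the cleavage of the skeleton, C4-C6 has covered 23% of the way to its product bond order. The forecast that this cleavage would run ahead of the delivery of the hydrogen does not hold: it lags behind. The emerging alkene bond stands at a C1-C4 bond order of 1.12. Does charge move along with the hydrogen? The calculation assigns C1 with a charge of -0.07 e at the reactant end of the path and C1 with a charge of 0.18 e at the transition state. The carbonyl carbon goes from C6 with a charge of 0.38 e at the reactant end of the path to C6 with a charge of 0.24 e at the transition state.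

Where on the path, then, does this saddle point lie? Over the whole set, the three forming and breaking bonds have made 59% of their change in bond order on average. As to its position, the blind forecast that the transition state would be late does not hold: this is a central transition state.

What remains is the height, and a height means nothing until its convention is fixed: unless something else is named, an energy here is an electronic energy at ωB97M-V/def2-TZVP on geometries from B3LYP-D3(BJ)/def2-SVP in the gas phase, and a barrier is counted from the minimum at the reactant end of the path. The two ends of the path are separated by a reaction energy of 23.3 kcal/mol in electronic energy between the minima at the two ends of the path at ωB97M-V/def2-TZVP//B3LYP-D3(BJ)/def2-SVP in the gas phase. How high is the climb to the four-membered ring of reacting atoms? The computed answer is a barrier in electronic energy above the minimum at the reactant end of the path at ωB97M-V/def2-TZVP//B3LYP-D3(BJ)/def2-SVP in the gas phase that comes to 72.2 kcal/mol. Against that figure, the blind forecast of 62.0 kcal/mol for the barrier in electronic energy above the minimum at the reactant end of the path at ωB97M-V/def2-TZVP//B3LYP-D3(BJ)/def2-SVP in the gas phase was 10.2 kcal/mol too low.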